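In `C[C:9](=O)[O:1]/[CH:8]=[CH:7]\[CH:4]=[N:3]\c1ccc(C(F)(F)F)cc1>>C[C:9](=O)[N:3](c1ccc(C(F)(F)F)cc1)/[CH:4]=[CH:7]\[CH:8]=[O:1]`, N3-C9 forms and O1-C9 breaks. The step drawn here, read from left to right, is a 1,5-shift of an acyl group from oxygen to nitrogen. On the left stands `C[C:9](=O)[O:1]/[CH:8]=[CH:7]\[CH:4]=[N:3]\c1ccc(C(F)(F)F)cc1`, an enol acetate: O1 is the single-bonded oxygen of the ester, and its partner C9 is the carbonyl carbon of the acetyl group, bearing a methyl group and a carbonyl oxygen. O1 is attached at C8 to a chain of C8, C7 and C4 that ends in an imine nitrogen, N3. The chain holds two double bonds, one between C7 and C8 and one between C4 and N3. N3 bears a phenyl ring with a trifluoromethyl group para to the nitrogen. On the right stands `C[C:9](=O)[N:3](/[CH:4]=[CH:7]\[CH:8]=[O:1])c1ccc(C(F)(F)F)cc1`, an isomer of the reactant and a tertiary amide: N3 carries the acetyl group through C9, beside the aryl ring and C4, and O1 is the oxygen of an aldehyde at C8. Within the chain, C8-O1 rises to a double bond, C7-C8 drops to a single bond, C4-C7 rises to a double bond and N3-C4 drops to a single bond. In the reactant, O1 and C4 are drawn cis across the C7-C8 double bond; in the product, N3 and C8 are drawn cis across the C4-C7 double bond. Energies, geometries and harmonic frequencies alike come from B3LYP-D3(BJ)/def2-SVP, gas phase; both reaction energies are taken between the reactant and the product, each at its lowest located minimum, the reactant side's energy being taken off the product side's; the class is one in which one molecule becomes another; free energies are for ideal gases at 298.15 K, each species at 1 atm. The correction of this step is +0.9 kcal/mol: its reaction energy is -0.9 kcal/mol in electronic energy and 0.0 kcal/mol in free energy. The entropy term alone comes to +0.6 kcal/mol: as many molecules leave as entered, and what changes is mostly vibration; beside the entropy term stands +0.3 kcal/mol of zero-point energy and thermal enthalpy. Class aside, over 14,077 computed steps in which one molecule becomes another, none larger than 26 non-hydrogen atoms, the median correction is 0.0 kcal/mol, four in five from -1.7 kcal/mol to +2.8 kcal/mol; for a step whose class is not counted, that gives: the electronic reaction energy as it stands, margin 2.8 kcal/mol. Set apart as this class, 156 counted steps show a median correction of +1.4 kcal/mol, with +0.5 kcal/mol to +2.4 kcal/mol for four in five; this step's own correction lies inside that range. Knowing the class sharpens the estimate: add 1.4 kcal/mol to the electronic reaction energy of a further step to reach the one in free energy, margin 1.0 kcal/mol, as far as that range reaches from the median; both margins are on the correction between the two kinds of energy, neither on the level's own error. Here the rule by the count of molecules leaves -0.9 kcal/mol as it stands, and the calculation gives 0.0 kcal/mol: a gap of 0.9 kcal/mol, inside that rule's margin of 2.8 kcal/mol. With the class's median instead, -0.9 kcal/mol plus 1.4 kcal/mol makes 0.5 kcal/mol, 0.5 kcal/mol away from the computed 0.0 kcal/mol, inside the class's margin of 1.0 kcal/mol; the nearer estimate is the class's.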